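`C/[N:8]=[N+:5](\C)[N-:9]C(=O)C(F)(F)F.CCO[C:1]#[CH:6]`

Methyl groups on N8 and N5, a trifluoroacetyl group on N9 and an ethoxy group on C1 mark the reacting atoms of `C/[N:8]=[N+:5](\C)[N-:9]C(=O)C(F)(F)F.CCO[C:1]#[CH:6]>>CCO[C:1]1=[CH:6][N:9](C(=O)C(F)(F)F)[N:5](C)[N:8]1C`. The first reactant is a chain of three nitrogen atoms, with a formal positive charge on the middle atom N5 and a formal negative charge on the end atom N9. N8, at the other end of the chain, is doubly bonded to N5. The carbonyl carbon of the trifluoroacetyl group is the atom bonded to N9, and the three fluorines stand on the neighbouring carbon. The second reactant is ethoxyethyne: the oxygen of the ethoxy group is bonded to C1, and C6, the other carbon of the triple bond, carries a hydrogen. The two carbons add across both ends of the nitrogen chain. The new bond N8-C1 forms at one end and the new bond N9-C6 forms at the other, and no bond breaks as drawn. N8-N5 drops to a single bond, the triple bond C1-C6 becomes a double bond, and the formal charges on N5 and N9 disappear. The product holds a new five-membered ring of three adjacent nitrogens and two carbons. C1 now bears the ethoxy group and N8, and C6 bears its hydrogen and N9.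

46 reactions that we have computed ourselves make up a card (a summary in numbers, counted over reactions of one class) of this reaction's class: each is, as drawn, a 1,3-dipolar cycloaddition of an azimine to an alkyne; all of them pair an azimine that bears methyl groups on its middle nitrogen and one end nitrogen and a group on the other, with a terminal alkyne; the card takes, of each reaction, the path that bonds the substituted carbon of the alkyne to the methyl-bearing end nitrogen of the dipole; in all they have 15 to 19 non-hydrogen atoms. A barrier counts from the separated molecules; all energies are electronic, at ωB97M-V/def2-TZVP//B3LYP-D3(BJ)/def2-SVP in the gas phase. On the card the middle eight tenths of the barriers run from 10.8 kcal/mol to 17.9 kcal/mol, around a median of 13.3 kcal/mol. The card's test on itself: each member is left out in turn and given the median of the others; the mean absolute error is 2.4 kcal/mol, and 48% of the estimates lie within two kcal/mol. The other members' median gives this reaction 13.3 kcal/mol. Computed for this reaction itself, the barrier is 10.9 kcal/mol. The range of eight in ten of the card's barriers has this one at its lower edge, within 0.1 kcal/mol of that end. The estimate stands 2.4 kcal/mol too high, which is about as large as the 2.4 kcal/mol that the card errs by on the mean. At the saddle point, N8-C1: between 2.08 Å and 2.27 Å in eight of ten of the card's reactions, 2.14 Å by the card's estimate, 2.06 Å in the calculation; N9-C6: between 2.05 Å and 2.25 Å in eight of ten of the card's reactions, 2.16 Å by the card's estimate, 2.28 Å in the calculation. The estimate has the two forming bonds equally long to within 0.03 Å; in the calculation N9-C6 is the longer.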